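In the reactant `N#CC[C:9]#[N+:8][CH-:5][C:1](C(F)(F)F)=[CH2:7]`, C9 carries a cyanomethyl group and a triple bond to N8, which bears the formal positive charge. N8 is joined to C5, which bears the formal negative charge, and C5 is joined to C1. C1 carries the trifluoromethyl group and a double bond to the methylene end C7. The product is `N#CC[C:9]1=[N:8][CH:5]=[C:1](C(F)(F)F)[CH2:7]1`. The product as drawn holds a five-membered ring. C9-C7 is the new bond that closes it, C9-N8 drops to a double bond, C5-C1 rises to a double bond, and C1-C7 drops to a single bond. The step drawn here, read from left to right, is a 1,5-electrocyclisation of a C-vinyl nitrile ylide.

How high is the barrier to this closure, and what number does it take as the kind of energy, the level of theory and the medium change? Where does the step end?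

Unless something else is named, barriers are counted from the reactant at its lowest located minimum and given in electronic energy, in the gas phase, at ωB97M-V/def2-TZVP//B3LYP-D3(BJ)/def2-SVP. For the closure of the ring, the calculation finds a 12.2 kcal/mol barrier at ωB97M-V/def2-TZVP//B3LYP-D3(BJ)/def2-SVP in the gas phase, in electronic energy, above the reactant at its lowest located minimum. Zero-point energy comes in next, with an 11.8 kcal/mol barrier at ωB97M-V/def2-TZVP//B3LYP-D3(BJ)/def2-SVP in the gas phase, in electronic energy with zero-point energy, above the reactant at its lowest located minimum. Enthalpy brings an 11.3 kcal/mol barrier at ωB97M-V/def2-TZVP//B3LYP-D3(BJ)/def2-SVP in the gas phase, in enthalpy, above the reactant at its lowest located minimum.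

The free energy of activation is the Gibbs free energy of the saddle point minus that of the starting minimum, at a chosen temperature and standard state. The harmonic treatment gives a 12.0 kcal/mol barrier at ωB97M-V/def2-TZVP//B3LYP-D3(BJ)/def2-SVP in the gas phase, in free energy (harmonic, 1 atm), above the reactant at its lowest located minimum. A separate treatment of the low modes gives a 12.0 kcal/mol barrier at ωB97M-V/def2-TZVP//B3LYP-D3(BJ)/def2-SVP in the gas phase, in free energy (low modes after Grimme, 1 atm), above the reactant at its lowest located minimum. The other standard state gives a 12.0 kcal/mol barrier at ωB97M-V/def2-TZVP//B3LYP-D3(BJ)/def2-SVP in the gas phase, in free energy (harmonic, 1 M), above the reactant at its lowest located minimum and a 12.0 kcal/mol barrier at ωB97M-V/def2-TZVP//B3LYP-D3(BJ)/def2-SVP in the gas phase, in free energy (low modes after Grimme, 1 M), above the reactant at its lowest located minimum.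

The same comparison can be made at the level used for the geometries. Going from electronic energy to enthalpy at B3LYP-D3(BJ)/def2-SVP in the gas phase moves the barrier, counted from the reactant at its lowest located minimum, by 0.9 kcal/mol: the two values count as about the same. Going from electronic energy to free energy (low modes after Grimme, 1 M) at B3LYP-D3(BJ)/def2-SVP in the gas phase moves the barrier, counted from the reactant at its lowest located minimum, by 0.2 kcal/mol: the two values count as about the same.

What do other levels give on unchanged structures? One set of structures, the saddle point and the minima on both sides as optimised at B3LYP-D3(BJ)/def2-SVP, gives a barrier in electronic energy above the reactant at its lowest located minimum in the gas phase of 14.9 kcal/mol at B3LYP-D3(BJ)/def2-SVP, 14.3 kcal/mol at B3LYP/6-31G(d), 13.8 kcal/mol at B3LYP-D3(BJ)/6-31G(d), 14.9 kcal/mol at M06-2X/6-31G(d) and 12.2 kcal/mol at ωB97M-V/def2-TZVP. In a first pairing, from B3LYP-D3(BJ)/def2-SVP to B3LYP/6-31G(d)//B3LYP-D3(BJ)/def2-SVP the barrier, counted from the reactant at its lowest located minimum, moves by 0.6 kcal/mol: the two values count as about the same; both barriers are in electronic energy in the gas phase. In a second, from B3LYP-D3(BJ)/def2-SVP to B3LYP-D3(BJ)/6-31G(d)//B3LYP-D3(BJ)/def2-SVP the barrier, counted from the reactant at its lowest located minimum, falls by 1.1 kcal/mol; both barriers are in electronic energy in the gas phase. In a third, from B3LYP-D3(BJ)/def2-SVP to M06-2X/6-31G(d)//B3LYP-D3(BJ)/def2-SVP the barrier, counted from the reactant at its lowest located minimum, moves by 0.0 kcal/mol: the two values count as about the same; both barriers are in electronic energy in the gas phase.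

Continuum media come last. The barrier, counted from the reactant at its lowest located minimum, moves by 0.2 kcal/mol on the way from the gas phase into a conductor-like polarizable continuum model of acetonitrile, at B3LYP-D3(BJ)/def2-SVP, in electronic energy: the two values count as about the same. The barrier, counted from the reactant at its lowest located minimum, moves by 0.2 kcal/mol on the way from the gas phase into the SMD (solvation model based on density) continuum model of acetonitrile, at B3LYP-D3(BJ)/def2-SVP, in electronic energy: the two values count as about the same. The barrier, counted from the reactant at its lowest located minimum, moves by 0.1 kcal/mol on the way from the gas phase into a conductor-like polarizable continuum model of toluene, at B3LYP-D3(BJ)/def2-SVP, in electronic energy: the two values count as about the same. The barrier, counted from the reactant at its lowest located minimum, moves by 0.4 kcal/mol on the way from the gas phase into the SMD (solvation model based on density) continuum model of toluene, at B3LYP-D3(BJ)/def2-SVP, in electronic energy: the two values count as about the same.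

The closure shows a -43.2 kcal/mol reaction energy at B3LYP-D3(BJ)/def2-SVP in the gas phase, in electronic energy, between the minima at the two ends of the path. The step ends with a -51.6 kcal/mol reaction energy at ωB97M-V/def2-TZVP//B3LYP-D3(BJ)/def2-SVP in the gas phase, in electronic energy, between the minima at the two ends of the path.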